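`N#Cc1ccc(-c2ccc[c:7]([N+:2]#[C-:9])c2)cc1`

Student: How high is the barrier of this step, and how far does the number differ from one level of theory to another?

Tutor: Start with the bonds that have to change: C7-C9 forms and C7-N2 breaks. In `N#Cc1ccc(-c2ccc[c:7]([N+:2]#[C-:9])c2)cc1`, the ring carbon C7 carries N2, and N2 carries the terminal atom C9, with a formal plus charge on N2 and a formal minus charge on C9. In `N#Cc1ccc(-c2ccc[c:7]([C:9]#[N:2])c2)cc1`, C7 carries C9, and N2 is now the terminal atom. N2 and C9 are joined by a triple bond as drawn on both sides, and the second ring with its cyano group is drawn the same on both sides. The step drawn here, read from left to right, is a rearrangement of an isocyanide to a nitrile.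

The saddle point between these structures and the minima on both sides were optimised at B3LYP-D3(BJ)/def2-SVP. Every other level here is a single point on those geometries. That leaves some open questions. How high is the barrier at the geometry's own level? What does each of the other levels give for this saddle point? What energy separates the two sides? And how far does each barrier stand from the one at the geometry's own level?

Unless something else is named, an energy here is an electronic energy at B3LYP-D3(BJ)/def2-SVP in the gas phase, and a barrier is counted from the reactant at its lowest located minimum. For the climb from the isocyanide, the calculation gives a barrier of 42.2 kcal/mol in electronic energy above the reactant at its lowest located minimum at B3LYP-D3(BJ)/def2-SVP in the gas phase. The single points come next, one basis set at a time, and within each basis set one functional after another. The first single point brings a barrier of 38.8 kcal/mol in electronic energy above the reactant at its lowest located minimum at B3LYP/6-31G(d)//B3LYP-D3(BJ)/def2-SVP in the gas phase. The second brings a barrier of 39.0 kcal/mol in electronic energy above the reactant at its lowest located minimum at B3LYP-D3(BJ)/6-31G(d)//B3LYP-D3(BJ)/def2-SVP in the gas phase. The third yields a barrier of 38.4 kcal/mol in electronic energy above the reactant at its lowest located minimum at M06-2X/6-31G(d)//B3LYP-D3(BJ)/def2-SVP in the gas phase. With the next basis set, the fourth yields a barrier of 39.4 kcal/mol in electronic energy above the reactant at its lowest located minimum at B3LYP-D3(BJ)/def2-TZVP//B3LYP-D3(BJ)/def2-SVP in the gas phase. The fifth arrives at a barrier of 37.1 kcal/mol in electronic energy above the reactant at its lowest located minimum at ωB97M-V/def2-TZVP//B3LYP-D3(BJ)/def2-SVP in the gas phase.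

Now the two ends of the step. What lies between the isocyanide and the nitrile? The calculation finds a reaction energy in electronic energy between the separate, relaxed molecules of the two sides at B3LYP-D3(BJ)/def2-SVP in the gas phase that comes to -19.1 kcal/mol. The single points keep their order here. The first has a reaction energy in electronic energy between the separate, relaxed molecules of the two sides at B3LYP/6-31G(d)//B3LYP-D3(BJ)/def2-SVP in the gas phase that comes to -21.4 kcal/mol. The second has a reaction energy in electronic energy between the separate, relaxed molecules of the two sides at B3LYP-D3(BJ)/6-31G(d)//B3LYP-D3(BJ)/def2-SVP in the gas phase that comes to -21.2 kcal/mol. The third has a reaction energy in electronic energy between the separate, relaxed molecules of the two sides at M06-2X/6-31G(d)//B3LYP-D3(BJ)/def2-SVP in the gas phase that comes to -19.5 kcal/mol. The fourth has a reaction energy in electronic energy between the separate, relaxed molecules of the two sides at B3LYP-D3(BJ)/def2-TZVP//B3LYP-D3(BJ)/def2-SVP in the gas phase that comes to -20.8 kcal/mol. The fifth has a reaction energy in electronic energy between the separate, relaxed molecules of the two sides at ωB97M-V/def2-TZVP//B3LYP-D3(BJ)/def2-SVP in the gas phase that comes to -19.6 kcal/mol.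

That leaves the distance of each barrier from the geometry's own level, taken in the same order. For the first single point, in electronic energy in the gas phase, the change from B3LYP-D3(BJ)/def2-SVP to B3LYP/6-31G(d)//B3LYP-D3(BJ)/def2-SVP lowers the barrier, counted from the reactant at its lowest located minimum, by 3.4 kcal/mol. For the second, in electronic energy in the gas phase, the change from B3LYP-D3(BJ)/def2-SVP to B3LYP-D3(BJ)/6-31G(d)//B3LYP-D3(BJ)/def2-SVP lowers the barrier, counted from the reactant at its lowest located minimum, by 3.1 kcal/mol. For the third, in electronic energy in the gas phase, the change from B3LYP-D3(BJ)/def2-SVP to M06-2X/6-31G(d)//B3LYP-D3(BJ)/def2-SVP lowers the barrier, counted from the reactant at its lowest located minimum, by 3.8 kcal/mol. For the fourth, in electronic energy in the gas phase, the change from B3LYP-D3(BJ)/def2-SVP to B3LYP-D3(BJ)/def2-TZVP//B3LYP-D3(BJ)/def2-SVP lowers the barrier, counted from the reactant at its lowest located minimum, by 2.8 kcal/mol. For the fifth, in electronic energy in the gas phase, the change from B3LYP-D3(BJ)/def2-SVP to ωB97M-V/def2-TZVP//B3LYP-D3(BJ)/def2-SVP lowers the barrier, counted from the reactant at its lowest located minimum, by 5.1 kcal/mol.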